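In `O=[N+]([O-])c1ccc([N:9]=[N+:2]=[N-:3])cc1.COC[CH:8]=[CH2:7]>>COC[C@@H:8]1[N:9](c2ccc([N+](=O)[O-])cc2)[N:2]=[N:3][CH2:7]1` the bonds I have to make are N9-C8 and N3-C7, and the drawing has none that breaks outright. The step drawn here, read from left to right, is a 1,3-dipolar cycloaddition of an azide to an alkene. On the left stand two molecules. One is para-nitrophenyl azide: a chain of three nitrogens, N9, N2 and N3, with N9 bonded to a benzene ring that has a nitro group at the position para to the azide. As drawn, N2 bears a formal plus charge and N3 a formal minus charge. The other is allyl methyl ether, whose alkene carbons are C8 and C7. C7 is a methylene end with two hydrogens. C8 has one hydrogen and carries the methoxymethyl group. The drawing pairs the ends in one way: N9, the nitrogen with the aryl group, bonds to C8, the alkene carbon with the substituent, and N3, which has no substituent, bonds to the methylene end C7. N9-N2 drops to a single bond, and C8-C7 drops to a single bond. The product has a ring of five atoms, made up of N9, N2, N3, C7 and C8. In the product N2 and N3 carry no formal charge. C8 is a stereocentre there, drawn as a single enantiomer, bearing hydrogen, the methoxymethyl group, C7 and N9.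

Nothing was optimised in a solvent model: the gas-phase geometries are kept, and the energy in such a model is computed on them as they are; a barrier is counted from the separated molecules; the barriers told here are electronic energies, all at B3LYP-D3(BJ)/def2-SVP. For this step a barrier of 9.5 kcal/mol in the gas phase stands beside one of 10.4 kcal/mol in a conductor-like polarizable continuum model of toluene; the shift with the change of medium is +0.9 kcal/mol. In the class as counted, 759 steps, the same change of medium shifts the barrier by +0.9 kcal/mol in the median, and by +0.4 kcal/mol to +1.6 kcal/mol in eight of ten; this step is one of the counted; it lies within that span. As for a further step of this class, the class's rule gives that step's barrier in the conductor-like model of toluene as the one in the gas phase plus 0.9 kcal/mol, plus or minus 0.7 kcal/mol, the span's greatest distance from the median; the margin takes up the spread of the shift: how near a continuum model comes to a real solvent is another matter; more than half of the median shift is margin here (0.7 kcal/mol of 0.9 kcal/mol): the direction carries to a further step, the size much less so. Put to this step, the rule gives 9.5 kcal/mol plus 0.9 kcal/mol, or 10.4 kcal/mol: to the tenth the barrier computed in the conductor-like model of toluene; the barrier in the gas phase, left as it is, lies 0.9 kcal/mol from the value computed in the conductor-like model of toluene.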